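I start with the drawing: `Cl[C:8]([CH:1]=[CH2:2])=[CH2:7].CO/[CH:3]=[CH:5]/C#N>>CO[C@H:3]1[CH2:2][CH:1]=[C:8](Cl)[CH2:7][C@@H:5]1C#N`. On the left, C8 carries the chlorine and sits between C1 and C7. C1 is double-bonded to C2, and C8 is double-bonded to C7. In the other molecule, C3 carries the methoxy group and C5 carries the cyano group. C3 and C5 share a double bond. Now I count what must change. C2-C3 forms. C7-C5 forms. C1-C8 rises to a double bond. C2-C1 drops to a single bond, and so does C8-C7. C3-C5 drops to a single bond too. The product is a six-membered ring with the chlorine still in place.

The step drawn here, read from left to right, is a Diels-Alder reaction.

How high should the climb be? The forecaster reasoned that the methoxy group would partly cancel the activation from the cyano group. It judged that the chlorine would leave the diene close to plain butadiene in reactivity. It expected the open-chain diene to need its s-cis conformation. The forecaster concluded that the barrier would sit somewhat above that of butadiene with acrylonitrile.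

What about the energy released? The forecaster reasoned that turning pi bonds into sigma bonds would make the step strongly exothermic. It expected the lost conjugation across the methoxy group, the alkene and the cyano group to trim this slightly. It thought the chlorine would cost little on its alkene carbon.

I need an energy now. What follows is electronic energy at ωB97M-V/def2-TZVP on geometries from B3LYP-D3(BJ)/def2-SVP in the gas phase, with each barrier counted from the separated molecules, wherever nothing else is named. The transition state computed for this step is the endo one.

The calculation gives a barrier that comes to 26.2 kcal/mol in electronic energy above the separated molecules at ωB97M-V/def2-TZVP//B3LYP-D3(BJ)/def2-SVP in the gas phase. On the height of this climb, the blind forecast of 24.0 kcal/mol for the barrier in electronic energy above the separated molecules at ωB97M-V/def2-TZVP//B3LYP-D3(BJ)/def2-SVP in the gas phase lies 2.2 kcal/mol under the calculated value.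

I commit to that zero and then move it. The other starting point is the complex of the two partners. From there I read a barrier that comes to 25.7 kcal/mol in electronic energy above the complex of the two partners at ωB97M-V/def2-TZVP//B3LYP-D3(BJ)/def2-SVP in the gas phase.

Next I check the gap between the two zeros. The barrier in electronic energy at B3LYP-D3(BJ)/def2-SVP in the gas phase counted from the complex of the two partners and that counted from the separated molecules lie 0.1 kcal/mol apart, which counts as about the same. The depth of the complex is no sharp number here: in a double-zeta basis close partners borrow each other's basis functions, and that lowers both the complex and the transition state by a few kcal/mol against the separated molecules.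

I move on to the method. The structures stay fixed from here. One set of structures, the saddle point and the minima on both sides as optimised at B3LYP-D3(BJ)/def2-SVP, gives a barrier in electronic energy above the separated molecules in the gas phase of 20.2 kcal/mol at B3LYP-D3(BJ)/def2-SVP, 23.4 kcal/mol at B3LYP-D3(BJ)/def2-TZVP, 24.5 kcal/mol at ωB97X-D/def2-SVP and 26.2 kcal/mol at ωB97M-V/def2-TZVP. I take each step against the reference. With B3LYP-D3(BJ)/def2-SVP as the reference, B3LYP-D3(BJ)/def2-TZVP//B3LYP-D3(BJ)/def2-SVP gives a barrier, counted from the separated molecules, that is 3.2 kcal/mol higher, in electronic energy in the gas phase. With B3LYP-D3(BJ)/def2-SVP as the reference, ωB97X-D/def2-SVP//B3LYP-D3(BJ)/def2-SVP gives a barrier, counted from the separated molecules, that is 4.3 kcal/mol higher, in electronic energy in the gas phase.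

Last I put a medium around the molecules. The barrier, counted from the separated molecules, moves by 0.2 kcal/mol on the way from the gas phase into a conductor-like polarizable continuum model of acetonitrile, at B3LYP-D3(BJ)/def2-SVP, in electronic energy: the two values count as about the same. Next, the barrier, counted from the separated molecules, moves by 0.4 kcal/mol on the way from the gas phase into the SMD (solvation model based on density) continuum model of acetonitrile, at B3LYP-D3(BJ)/def2-SVP, in electronic energy: the two values count as about the same. Then the barrier, counted from the separated molecules, moves by 0.2 kcal/mol on the way from the gas phase into a conductor-like polarizable continuum model of toluene, at B3LYP-D3(BJ)/def2-SVP, in electronic energy: the two values count as about the same. And the barrier, counted from the separated molecules, moves by 0.1 kcal/mol on the way from the gas phase into the SMD (solvation model based on density) continuum model of toluene, at B3LYP-D3(BJ)/def2-SVP, in electronic energy: the two values count as about the same.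

Where does the step lead? The path ends on a -42.4 kcal/mol reaction energy in electronic energy between the minima at the two ends of the path at ωB97M-V/def2-TZVP//B3LYP-D3(BJ)/def2-SVP in the gas phase. The reference method gives a -39.1 kcal/mol reaction energy in electronic energy between the minima at the two ends of the path at B3LYP-D3(BJ)/def2-SVP in the gas phase. The two sides show a -41.8 kcal/mol reaction energy in electronic energy between the separate, relaxed molecules of the two sides at ωB97M-V/def2-TZVP//B3LYP-D3(BJ)/def2-SVP in the gas phase. The blind forecast of -36.0 kcal/mol for the reaction energy in electronic energy between the separate, relaxed molecules of the two sides at ωB97M-V/def2-TZVP//B3LYP-D3(BJ)/def2-SVP in the gas phase lies 5.8 kcal/mol over the calculated value.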